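A: Take `Cl/[CH:8]=[CH:7]\[O:6][CH2:2][C:4]#[CH:3]>>Cl[C@H:8]([CH:3]=[C:4]=[CH2:2])[CH:7]=[O:6]`. The chlorine sits on C8, a vinyl carbon, and the ether oxygen O6 sits on its neighbour C7. On the other side of O6 stands the methylene carbon C2, which is joined to the alkyne carbon C4, and C3 is the terminal alkyne carbon.

B: Which bonds have to change?

A: C8-C3 forms and O6-C2 breaks. C7-O6 rises to a double bond, C2-C4 rises to a double bond, C3-C4 drops to a double bond, and C8-C7 drops to a single bond. The reacting atoms form a ring of six atoms.

A: The step drawn here, read from left to right, is a propargyl Claisen-type [3,3]-sigmatropic rearrangement to an allene.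

B: What would one expect for the climb, going by the structures alone?

A: One would expect a single cyclic transition state with all the bond changes partly advanced. The forecaster reasoned that building an allene should cost a little more than an ordinary alkene product would. The chlorine on C8 should neither speed nor slow the step much.

B: And the driving force?

A: The forecaster expected a favourable trade of a carbon-oxygen single bond and a carbon-carbon double bond for a carbon-oxygen double bond and a carbon-carbon single bond. The allene should offset part of that gain, and the chlorine should trim it further.

B: So how high is the barrier?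

A: Energies are given in electronic energy at ωB97M-V/def2-TZVP//B3LYP-D3(BJ)/def2-SVP in the gas phase, unless something else is named, and a barrier is counted from the reactant at its lowest located minimum. The calculation arrives at a 31.8 kcal/mol barrier in electronic energy above the reactant at its lowest located minimum at ωB97M-V/def2-TZVP//B3LYP-D3(BJ)/def2-SVP in the gas phase. The blind forecast of 31.0 kcal/mol for the barrier in electronic energy above the reactant at its lowest located minimum at ωB97M-V/def2-TZVP//B3LYP-D3(BJ)/def2-SVP in the gas phase came out 0.8 kcal/mol too low, which counts as a hit.

B: Does this saddle point carry other barriers, once vibrations come in?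

A: Adding zero-point energy brings a 29.6 kcal/mol barrier in electronic energy with zero-point energy above the reactant at its lowest located minimum at ωB97M-V/def2-TZVP//B3LYP-D3(BJ)/def2-SVP in the gas phase. Enthalpy offers a 29.3 kcal/mol barrier in enthalpy above the reactant at its lowest located minimum at ωB97M-V/def2-TZVP//B3LYP-D3(BJ)/def2-SVP in the gas phase. Free energy comes as a 30.5 kcal/mol barrier in free energy (harmonic, 1 atm) above the reactant at its lowest located minimum at ωB97M-V/def2-TZVP//B3LYP-D3(BJ)/def2-SVP in the gas phase. Its other standard state carries a 30.5 kcal/mol barrier in free energy (harmonic, 1 M) above the reactant at its lowest located minimum at ωB97M-V/def2-TZVP//B3LYP-D3(BJ)/def2-SVP in the gas phase.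

B: What does the treatment of low modes do?

A: After Grimme, each vibration's entropy lies between that of a harmonic oscillator and that of a free rotor, and the softer the vibration, the closer to the rotor, while zero-point energy and enthalpy stay harmonic. With it the calculation reaches a 30.1 kcal/mol barrier in free energy (low modes after Grimme, 1 atm) above the reactant at its lowest located minimum at ωB97M-V/def2-TZVP//B3LYP-D3(BJ)/def2-SVP in the gas phase. The other standard state carries a 30.1 kcal/mol barrier in free energy (low modes after Grimme, 1 M) above the reactant at its lowest located minimum at ωB97M-V/def2-TZVP//B3LYP-D3(BJ)/def2-SVP in the gas phase.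

B: And if the functional and basis change on the same structures?

A: Keeping the structures of the saddle point and of the minima on both sides as B3LYP-D3(BJ)/def2-SVP gave them, the barrier in electronic energy above the reactant at its lowest located minimum in the gas phase is 28.0 kcal/mol at B3LYP-D3(BJ)/def2-SVP, 33.3 kcal/mol at M06-2X/def2-TZVP, 28.0 kcal/mol at PBE0-D3(BJ)/def2-TZVP, 32.7 kcal/mol at ωB97X-D/def2-TZVP and 31.8 kcal/mol at ωB97M-V/def2-TZVP.

B: Measured from the level of the geometry?

A: Taken one at a time, going from B3LYP-D3(BJ)/def2-SVP to M06-2X/def2-TZVP//B3LYP-D3(BJ)/def2-SVP, in electronic energy in the gas phase, raises the barrier, counted from the reactant at its lowest located minimum, by 5.3 kcal/mol. Next, going from B3LYP-D3(BJ)/def2-SVP to ωB97X-D/def2-TZVP//B3LYP-D3(BJ)/def2-SVP, in electronic energy in the gas phase, raises the barrier, counted from the reactant at its lowest located minimum, by 4.7 kcal/mol. Finally, going from B3LYP-D3(BJ)/def2-SVP to PBE0-D3(BJ)/def2-TZVP//B3LYP-D3(BJ)/def2-SVP, in electronic energy in the gas phase, moves the barrier, counted from the reactant at its lowest located minimum, by 0.0 kcal/mol, which counts as about the same.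

B: Where does the step lead?

A: The step has a reaction energy of -23.5 kcal/mol in electronic energy between the minima at the two ends of the path at ωB97M-V/def2-TZVP//B3LYP-D3(BJ)/def2-SVP in the gas phase. The same path has a reaction energy of -23.6 kcal/mol in electronic energy between the minima at the two ends of the path at B3LYP-D3(BJ)/def2-SVP in the gas phase. The step also has a reaction energy of -25.4 kcal/mol in electronic energy between the separate, relaxed molecules of the two sides at ωB97M-V/def2-TZVP//B3LYP-D3(BJ)/def2-SVP in the gas phase. The blind forecast of -14.0 kcal/mol for the reaction energy in electronic energy between the separate, relaxed molecules of the two sides at ωB97M-V/def2-TZVP//B3LYP-D3(BJ)/def2-SVP in the gas phase came out 11.4 kcal/mol too high.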